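In `C[Si](C)(C)O/[C:3](=[CH:1]/[O:7][C:4](C)=O)[C:2](C)=[O:6]>>C[Si](C)(C)O/[C:3]([CH:1]=[O:7])=[C:2](\C)[O:6][C:4](C)=O`, the bond to make is O6-C4 and the bond to break is O7-C4. As drawn, from left to right, this step is a 1,5-shift of an acyl group between the two oxygens of an enol ester of a 1,3-dicarbonyl compound.

What is the reactant? It is an enol ester. C1 carries one hydrogen and O7, and a double bond joins C1 to C3. O7 is the ester oxygen: it links C1 to C4, the carbonyl carbon of an acetyl group. C3 carries a trimethylsilyloxy group and is bound to C2. C2 is a ketone carbon, with a methyl group and a double bond to O6.

What is the product? The acetyl group stands on O6. C2 is now an enol carbon: it holds the methyl group and O6, and a double bond joins it to C3. C1 has become an aldehyde carbon, with its hydrogen and a double bond to O7. Reactant and product are isomers.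

Which other bonds change in the drawn structures? There are four. C2-C3 rises to a double bond. C1-O7 rises to a double bond. O6-C2 drops to a single bond. C3-C1 drops to a single bond. The chain that carries these changes runs from O6 through C2, C3 and C1 to O7, and the two double bonds of the reactant change places along it.

What travels, and what stays? The acetyl group travels from one end of that chain to the other. C4 holds its methyl group and its carbonyl oxygen on both sides of the arrow, and it exchanges O7 for O6 as its partner. C3 stands between C2 and C1 in both structures. The silicon stays on its oxygen, and that oxygen stays on C3.

What sits at the reacting atoms? O7 is attached to C1, which bears a hydrogen. O6 is attached to C2, which bears a methyl group. The two ends of the chain thus differ in that one substituent. The trimethylsilyloxy group sits on C3, the middle carbon of the chain, next to C1 and C2 alike.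

Energies are electronic, at B3LYP-D3(BJ)/def2-SVP in the gas phase, counted from the minimum at the reactant end of the path; how far a bond has come means the share made of its change in Wiberg bond order between the path's two ends. The barrier comes to 15.8 kcal/mol, the reaction energy to -0.2 kcal/mol. The saddle point has O6-C4 at 1.74 Å (bond order 0.48) and O7-C4 at 1.74 Å (bond order 0.48).

There the two forming and breaking bonds have come 50% of their way on the mean; in its class, 73 steps computed alike, the median is 50% and eight of ten lie between 49% and 51%: this step lies at that median. These steps split at their median reaction energy, +0.3 kcal/mol: the half with the lower reaction energies has its saddle points at a median of 50%, the other half at 51%: within a point of each other: in this class the two halves do not part; this step is of the half with the lower reaction energies. Its class beside two others computed alike, in the order of their median reaction energies; each gives that median and the median of how far the bonds have come at the saddle points: 158 steps of the kind a 1,3-dipolar cycloaddition of an azimine to an alkyne: -51.5 kcal/mol, 30%; 90 steps of the kind a [3,3]-sigmatropic rearrangement of an allylic imidate to an amide (the Overman type): -19.1 kcal/mol, 45%; this step's own class, 73 steps: +0.3 kcal/mol, 50%. In this step's class the bonds have come within one point of the class's median in eight of ten or more of the steps: so much to allow for on a next step of the class.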